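On the ketene `O=[C:6]=[CH:9]F` a fluorine atom and a hydrogen sit on C9, and C9 is doubly bonded to C6, which carries an oxygen through a second double bond and bears no other substituent. On the alkene `C1C[CH:8]=[CH:7]O1` the double bond C8-C7 lies inside a five-membered ring: C7 is bonded directly to the ring oxygen, C8 to a ring methylene group, and each of the two carries one hydrogen. The reaction as drawn is `O=[C:6]=[CH:9]F.C1C[CH:8]=[CH:7]O1>>O=[C:6]1[C@@H:9](F)[C@H:7]2OCC[C@@H:8]12`. The step drawn here, read from left to right, is a [2+2] cycloaddition of a ketene with an alkene to a cyclobutanone.

Four carbon atoms take part: C6 and C9 from the ketene, C7 and C8 from the alkene. Two bonds form. The new bond C9-C7 joins the fluorine-bearing carbon to the carbon next to the ring oxygen, and the new bond C6-C8 joins the carbonyl carbon to the carbon next to the ring methylene group. C9-C6 drops to a single bond, and C8-C7 drops to a single bond. The double bond from C6 to its oxygen is drawn on both sides of the arrow, and the fluorine, the ring oxygen and the two methylene groups enter no drawn bond change.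

New in the product is a four-membered carbocycle of C6, C9, C7 and C8, fused along C7-C8 to the five-membered ring. C6 is now a ring ketone carbon; C9 bears fluorine and hydrogen, C7 the ring oxygen and hydrogen, C8 the ring methylene group and hydrogen. The product is drawn with a defined configuration at C9, C7 and C8.

On geometries from B3LYP-D3(BJ)/def2-SVP throughout: electronic energies in the gas phase, with barriers from the complex of the two partners. Counted from the separated molecules this step's barrier at M06-2X/def2-TZVP is 1.6 kcal/mol: the two first bind to a complex 4.8 kcal/mol below them, and it is from that complex that the climb to the saddle point starts; so the barriers here count from it. From M06-2X/def2-TZVP to ωB97M-V/def2-TZVP this step's barrier goes from 6.4 kcal/mol to 6.2 kcal/mol: by -0.2 kcal/mol. Of its class 94 steps are computed alike: for them that move has a median of 0.0 kcal/mol, and eight of ten lie between -0.6 kcal/mol and +0.6 kcal/mol: this step lies inside that span. Between M06-2X/def2-TZVP and ωB97M-V/def2-TZVP the class's median move is small, 0.0 kcal/mol: on a next step of this class computed alike it is the allowance that counts: 0.6 kcal/mol around the barrier at M06-2X/def2-TZVP with the median added, as in eight of ten or more of these steps. On this step itself 6.4 kcal/mol with the median added gives 6.4 kcal/mol, 0.2 kcal/mol from the 6.2 kcal/mol at ωB97M-V/def2-TZVP: within that allowance; taken as it is, the barrier at M06-2X/def2-TZVP misses that at ωB97M-V/def2-TZVP by 0.2 kcal/mol; this step is itself among the 94 steps counted.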